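`COC(=O)OC(C)(C)[C:1]#[CH:9].C[S:8][OH:4]>>COC(=O)OC(C)(C)[C:1](=[CH2:9])[S@@:8](C)=[O:4]`

`CC(C)(c1cccc(Cl)c1)[C:1]#[CH:9].C[S:8][OH:4]>>CC(C)(c1cccc(Cl)c1)[C:1](=[CH2:9])[S@@:8](C)=[O:4]`

The two reactions shown share their class: either one, taken from left to right as drawn, is a syn addition of a sulfenic acid to an alkyne over five centres, giving the vinyl sulfoxide.

Both reactions use the same sulfenic acid, in which S8 carries a methyl group and is bonded to O4, with H4 on O4. Both also use a terminal alkyne, with C1 and C9 as its two triple-bonded carbons and a hydrogen on C9. C1 is bonded to a carbon that bears two methyl groups. The left-hand side of each reaction therefore holds two separate molecules, the alkyne and the sulfenic acid, and the right-hand side holds one molecule, the vinyl sulfoxide. For both members, the right-hand side has two bonds that the left-hand side lacks: C9-H4 and C1-S8. The bond that is gone is O4-H4. C9-C1 is a triple bond on the left-hand side and a double bond on the right-hand side, where C9 is a methylene end and C1 bears S8. The sulfur-oxygen bond is drawn single on the left-hand side and double on the right-hand side. The one group that is changed stands on the carbon bearing the two methyl groups. In the methoxycarbonyloxy member this carbon carries the methoxycarbonyloxy group, attached through an oxygen atom; in the 3-chlorophenyl member it carries the 3-chlorophenyl ring. On each side of each reaction, the changed group sits not on a reacting atom but on a neighbour of one: it stands one carbon removed from C1.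

The same structures, those optimised in the gas phase, are used in both media; the level B3LYP-D3(BJ)/def2-SVP and electronic energy are common to the four reaction energies; one definition serves both members: right-hand side less left-hand side, taken between the separate, relaxed molecules of the two sides; lower means further towards the negative; at 1.0 kcal/mol or less apart, two reaction energies are too close to call.

In the gas phase the reaction energy of the methoxycarbonyloxy member is -29.9 kcal/mol and that of the 3-chlorophenyl member -27.6 kcal/mol: a difference of 2.3 kcal/mol, and the methoxycarbonyloxy member lies lower.

The reaction energies in a conductor-like polarizable continuum model of toluene are -28.5 kcal/mol (the methoxycarbonyloxy member) and -27.1 kcal/mol (the 3-chlorophenyl member), so that the methoxycarbonyloxy member lies 1.4 kcal/mol lower.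

The difference, the 3-chlorophenyl member's reaction energy less the methoxycarbonyloxy member's, is what a formal exchange would cost or give: the 3-chlorophenyl member's reaction forwards together with the methoxycarbonyloxy member's backwards.

The step from the gas phase to the conductor-like model of toluene changes the reaction energy of the methoxycarbonyloxy member by +1.4 kcal/mol and that of the 3-chlorophenyl member by +0.5 kcal/mol; the difference reads +2.3 kcal/mol in the gas phase and +1.4 kcal/mol in the conductor-like model of toluene and so changes by 0.9 kcal/mol.

In this class, where 279 pairs of 200 reactions are counted, by size, reaction energies shift by 0.6 kcal/mol in the median and differences change by 0.3 kcal/mol; eight in ten differences change by no more than 0.5 kcal/mol; ranking is possible in the gas phase for 191 pairs: in the conductor-like model of toluene the ranking comes out the same in 181, opposite in none, too close to call in 10; the pairs counted for the class include this pair.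

If a pair is a new one of this class, the difference in the gas phase is kept as the estimate in the conductor-like model of toluene, with 0.5 kcal/mol either way covering eight cases out of ten; the lower member stays the lower in 181 of 191 pairs that can be ranked; for a single reaction energy the median shift is 0.6 kcal/mol: at least twice a difference's 0.3 kcal/mol; agreement between the two settings is counted; the accuracy of the continuum model is a separate matter.

The rule, applied to this pair, misses by 0.9 kcal/mol, outside the 0.5 kcal/mol allowed; the ranking is the same both times: the methoxycarbonyloxy member lies lower in the gas phase and in the conductor-like model of toluene.

How often such an estimate holds was counted on some computed cases of the class; for further cases it may hold less often.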